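Start with what you can read off the drawing, the groups on and next to the reacting atoms: `O=[c:5]1[o:4][n:6][c:2](-[c:3]2ccccc2C2CCCC2)[o:1]1>>O=[C:5]=[O:4].c1cc[c:3]([N:6]=[C:2]=[O:1])c(C2CCCC2)c1`. As drawn, from left to right, this step is a loss of carbon dioxide from a dioxazolone to an isocyanate (the Lossen type).

What stands on the left? A single molecule built round a five-membered ring of C5, O4, N6, C2 and O1. C5 lies between the two ring oxygens, O4 and O1, and carries a third oxygen outside the ring by a double bond. N6 lies between O4 and C2 and bears no hydrogen. C2 lies between N6 and O1, and its one substituent is a benzene ring, attached through C3. What sits next to C3? The neighbouring carbon of the benzene ring bears a cyclopentyl group, a saturated ring of five carbons.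

And on the right? Two separate molecules. One is carbon dioxide: C5 with O4 and the oxygen it carried outside the ring. The other is the isocyanate, a chain of N6, C2 and O1 standing on C3 of the benzene ring, beside the cyclopentyl group.

Which bonds change? C3 passes from C2 to N6, so C3-N6 forms and C3-C2 breaks. The five-membered ring opens at two places: N6-O4 breaks and C5-O1 breaks. What becomes of the bonds that remain in each fragment? C2-O1 rises to a double bond, and O4-C5 rises to a double bond.

Electronic energies in the gas phase are used throughout; by reaction energy is meant the difference between the separate, relaxed molecules of the two sides; the geometries come from B3LYP-D3(BJ)/def2-SVP and stay the same at both levels. From B3LYP/def2-SVP to B3LYP-D3(BJ)/def2-SVP this step's reaction energy goes from -45.9 kcal/mol to -42.6 kcal/mol: a shift of +3.3 kcal/mol. Within the class, over 256 counted steps, the shift has its median at +3.5 kcal/mol; +3.2 kcal/mol to +4.2 kcal/mol holds eight of ten; this step, one of those counted, lies inside that span. With a further step of this class in hand, its reaction energy at B3LYP/def2-SVP plus 3.5 kcal/mol stands for the one at B3LYP-D3(BJ)/def2-SVP, allowing 0.7 kcal/mol, as far as that span reaches from the median; such a margin covers the move from one level to the other and says nothing of the error left at the second. On this step: -45.9 kcal/mol plus 3.5 kcal/mol gives -42.4 kcal/mol, where B3LYP-D3(BJ)/def2-SVP gives -42.6 kcal/mol, 0.2 kcal/mol away, inside the margin.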